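In `COc1cccc(C[S@@H+:2][Si-:9](C)C)c1>>COc1cccc(C[S:2][SiH:9](C)C)c1`, the bond to be made is Si9-H2 and the bond to be broken is S2-H2. As drawn, from left to right, this step is a shift of a hydrogen from sulfur to silicon in the Lewis adduct of a silylene with a single thiol molecule, the second half of the insertion into the S-H bond, computed in the gas phase. The reactant, `COc1cccc(C[SH+:2][Si-:9](C)C)c1`, carries two formal charges on neighbouring atoms: a positive one on S2 and a negative one on Si9. S2 has three bonds, to H2, to Si9 and to a methylene carbon. That methylene carbon links S2 to a six-membered benzene ring, on which a methoxy group stands meta to it. Si9 has three bonds, to S2 and to two methyl groups, and it bears no hydrogen. Si9, the new partner of H2, is bonded directly to S2, so the shift runs between two adjacent atoms. The product, `COc1cccc(C[S:2][SiH:9](C)C)c1`, carries no formal charge. In it, S2 has two bonds, to the methylene carbon and to Si9. Si9 has four bonds, to S2, to the former H2 and to the two methyl groups. The barriers told here are electronic energies, all at B3LYP-D3(BJ)/def2-SVP; the geometries are those optimised in the gas phase, and a solvent model enters by single-point energies on them; as its zero a barrier has the reactant at its lowest located minimum. In the gas phase this step's barrier is 9.9 kcal/mol; in a conductor-like polarizable continuum model of acetonitrile it is 13.3 kcal/mol: the change of medium shifts the barrier by +3.4 kcal/mol. With 141 steps of this class counted, the median shift of the barrier is +3.7 kcal/mol; eight of ten lie between +2.8 kcal/mol and +4.6 kcal/mol; this step is one of the counted; it lies within that span. When a further step of the class is taken up, the class's rule gives that step's barrier in the conductor-like model of acetonitrile as the one in the gas phase plus 3.7 kcal/mol; the margin that goes with the estimate is 0.9 kcal/mol, the span's greatest distance from the median; the margin takes up the spread of the shift: how near a continuum model comes to a real solvent is another matter. Worked through for this step, 9.9 kcal/mol plus 3.7 kcal/mol equals 13.6 kcal/mol; in the conductor-like model of acetonitrile the calculation finds 13.3 kcal/mol, a distance of 0.3 kcal/mol, inside the margin; with nothing added the gap would be 3.4 kcal/mol.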